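Which groups sit on or next to the reacting atoms of `N#Cc1ccc([C:2](=[CH2:8])[N-:4][N+:9]#[C:3]c2ccccc2)cc1>>N#Cc1ccc([C:2]2=[N:4][N:9]=[C:3](c3ccccc3)[CH2:8]2)cc1`? C3 bears a phenyl group, C8 is a methylene end, and C2 bears a benzene ring with a cyano group at the position opposite C2.

The step drawn here, read from left to right, is a 1,5-electrocyclisation of an N-vinyl nitrile imine.

What is the molecule on the left? It is an open chain whose heavy atoms run C8, C2, N4, N9, C3. The C2-C8 bond is drawn double and the C3-N9 bond triple. N4 carries a negative formal charge and N9 a positive one, and the molecule as a whole is neutral.

What is the molecule on the right? It is neutral as well, and no atom in it carries a formal charge. Its five-membered ring is made up of the five atoms of that chain.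

Which bond is new? C3-C8 forms and joins the two ends of the chain. No pair of atoms bonded on the left is left without a bond on the right.

What becomes of the multiple bonds? C2-C8 drops to a single bond. N4-C2 rises to a double bond. C3-N9 is drawn double on the right.

What does each end of the new bond look like? On the left, C3 has two neighbours, N9 and the phenyl group, and on the right C8 is its third. C8 has C2 as its one heavy neighbour on the left, and on the right it is the ring's methylene, singly bonded to C2 and to C3.

The geometries, the harmonic frequencies and the energies all come from one level, B3LYP-D3(BJ)/def2-SVP in the gas phase; both reaction energies are taken between the reactant and the product, each at its lowest located minimum, the reactant side's energy being taken off the product side's; throughout this class one molecule becomes another; free energies are for ideal gases at 298.15 K, each species at 1 atm. A correction of +4.0 kcal/mol leads from this step's reaction energy of -41.1 kcal/mol in electronic energy to -37.1 kcal/mol in free energy. Of this correction +0.7 kcal/mol is zero-point energy and thermal enthalpy and +3.3 kcal/mol the entropy term. For the 14,077 computed steps of whatever class in which one molecule becomes another, the largest with 26 non-hydrogen atoms, around a median of 0.0 kcal/mol, four in five of the corrections lie from -1.7 kcal/mol to +2.8 kcal/mol; for any such step of a class not counted here the electronic reaction energy stands as the estimate; margin 2.8 kcal/mol. Counting this class alone, 133 steps give a median correction of +3.5 kcal/mol, four in five between +2.4 kcal/mol and +4.0 kcal/mol; the step told here stands at the upper end of that range. On a further step of the class the estimate of the reaction energy in free energy is its electronic reaction energy plus 3.5 kcal/mol, give or take 1.1 kcal/mol (how far that range reaches from its median); neither margin says how accurate a reaction energy is at this level: each measures the spread of the correction. Here the rule by the count of molecules leaves -41.1 kcal/mol as it stands, and the calculation gives -37.1 kcal/mol: a gap of 4.0 kcal/mol, outside that rule's margin of 2.8 kcal/mol. The class's rule yields -41.1 kcal/mol plus 3.5 kcal/mol, that is -37.6 kcal/mol, and leaves 0.5 kcal/mol to the computed -37.1 kcal/mol: inside the class's margin of 1.1 kcal/mol; of the two the class's rule lands nearer. On the same geometries the more reliable ωB97M-V/def2-TZVP gives this step an electronic reaction energy of -51.3 kcal/mol.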